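Tutor, for `CC(C)(C)[S@:8](=[O:3])[S:9][CH2:6]c1ccoc1>>CC(C)(C)[S:8][OH:3].c1cc([CH:6]=[S:9])co1`, what does it take to make H6-O3 and to break H6-C6 and S9-S8?

The step drawn here, read from left to right, is a syn elimination of a thiosulfinate over five centres, giving a thiocarbonyl compound and a sulfenic acid.

Start with the left side. The thiosulfinate `CC(C)(C)[S@:8](=[O:3])[S:9][CH2:6]c1ccoc1` has S8 carrying a tert-butyl group, a double bond to O3 and a single bond to S9, and S8 is drawn with a defined configuration. S9 is joined to C6, a methylene carbon that holds H6, a second hydrogen and a furan ring, attached at a beta position of that ring. Two molecules stand on the right. In the sulfenic acid `CC(C)(C)[S:8][OH:3]`, S8 bears the tert-butyl group and a single bond to O3, and O3 carries the former H6. The thiocarbonyl compound `[S:9]=[CH:6]c1ccoc1` is a thioaldehyde, with C6 bearing the furan ring and one hydrogen. New on the product side is H6-O3, as H6 passes from C6 to O3. H6-C6 is lost, and S9-S8 breaks, which parts the reactant into those two molecules. C6-S9 rises to a double bond, and S8-O3 drops to a single bond. At the transition state, H6, O3, S8, S9 and C6 form a ring of five atoms.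

The energies are electronic, in the gas phase; the two levels differ in how the energy is computed, not in the structures: the geometries are those of B3LYP-D3(BJ)/def2-SVP; a reaction energy is the difference between the separate, relaxed molecules of the two sides. The reaction energy of this step is 12.7 kcal/mol at B3LYP-D3(BJ)/def2-SVP, 18.6 kcal/mol at B3LYP-D3(BJ)/def2-TZVP; the shift is +5.9 kcal/mol. Among the 96 steps counted for this class, the same change of level shifts the reaction energy by +7.0 kcal/mol in the median, by +5.5 kcal/mol to +8.2 kcal/mol in eight of ten; this step, one of those counted, lies inside that span. For a further step of this class, the class's rule gives that step's reaction energy at B3LYP-D3(BJ)/def2-TZVP as the one at B3LYP-D3(BJ)/def2-SVP plus 7.0 kcal/mol, allowing 1.5 kcal/mol, as far as that span reaches from the median; the margin tells how well the one level can stand in for the other in this class, not how accurate either is. Worked on this step, 12.7 kcal/mol plus 7.0 kcal/mol makes 19.7 kcal/mol; the calculation at B3LYP-D3(BJ)/def2-TZVP has 18.6 kcal/mol, 1.1 kcal/mol away, inside the margin; without the median shift the two values lie 5.9 kcal/mol apart.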